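What can be trusted before any number is the drawing, so begin there. The 4-nitrophenyl member is `CC#[N+][N-]/C(C)=N/c1ccc([N+](=O)[O-])cc1` and the isopropyl member is `CC#[N+][N-]/C(C)=N/C(C)C`. With its reacting atoms labelled, the step of the 4-nitrophenyl member is drawn as `C[C:8]#[N+:7][N-:5]/[C:1](C)=[N:2]/c1ccc([N+](=O)[O-])cc1>>C[c:8]1[n:7][n:5][c:1](C)[n:2]1-c1ccc([N+](=O)[O-])cc1`, and the step of the isopropyl member as `CC(C)/[N:2]=[C:1](\C)[N-:5][N+:7]#[C:8]C>>CC(C)[n:2]1[c:8](C)[n:7][n:5][c:1]1C`.

Read along the chain. C8 carries a methyl group and a triple bond to N7. N7 bears a formal positive charge and is joined to N5, which bears a formal negative charge. N5 is joined to C1, and C1 carries a methyl group of its own and a double bond to N2. The product in each case is a five-membered ring of two carbons and three nitrogens. C8-N2 forms and closes that ring.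

The two members differ in the group on N2 and in nothing else: an aryl ring with a nitro group at its far end in one, an isopropyl group in the other. The varied group therefore stands directly on a reacting atom, one that gains a bond in this step.

That placement settles nothing by itself. Does the group alter the barrier, in which direction, and by how much? Does anything differ at the reacting atoms when the new bond is forming? And where does each path end? The drawing alone gives no size for any of this.

Before an energy is named, its terms have to be fixed: unless something else is named, an energy here is an electronic energy at ωB97M-V/def2-TZVP on geometries from B3LYP-D3(BJ)/def2-SVP in the gas phase, and a barrier is counted from the minimum at the reactant end of the path. Now the question of the barrier can be put to the calculation, and going from the isopropyl member to the 4-nitrophenyl member raises the barrier in electronic energy above the minimum at the reactant end of the path at ωB97M-V/def2-TZVP//B3LYP-D3(BJ)/def2-SVP in the gas phase by 1.3 kcal/mol, from 3.5 kcal/mol to 4.8 kcal/mol.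

A difference in barrier still leaves the saddle points themselves to be examined, and charges need a definition too: by bond order is meant the Wiberg bond order in the IAO basis, by charge the IAO charge, at B3LYP-D3(BJ)/def2-SVP. Where on the path does each saddle point stand? In the calculation, the transition state is early in both members.

Next comes the forming bond, C8-N2, which has two ends to inspect. Start at N2, the atom that holds the changed group: what charge sits there in each member? The computed values settle it: the charge on N2 at the transition state of the isopropyl member, -0.38 e, is more negative than that at the transition state of the 4-nitrophenyl member, -0.35 e.

What of the other end of the new bond, the carbon that carries no varied group? For C8, the charge on C8 at the transition state of the 4-nitrophenyl member, 0.17 e, is more positive than that at the transition state of the isopropyl member, 0.14 e.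

A sceptic also wants the end of the path, beyond the saddle point. Where does each step finish? Comparing the two ring products with their open-chain reactants, the reaction energy in electronic energy between the minima at the two ends of the path at ωB97M-V/def2-TZVP//B3LYP-D3(BJ)/def2-SVP in the gas phase for the isopropyl member, -62.2 kcal/mol, is lower than that for the 4-nitrophenyl member, -54.4 kcal/mol.

One check remains, on the method. What does the method used for the geometries give for the same two steps? The isopropyl member has a barrier for the isopropyl member of 4.6 kcal/mol in electronic energy above the minimum at the reactant end of the path at B3LYP-D3(BJ)/def2-SVP in the gas phase. The 4-nitrophenyl member has a barrier for the 4-nitrophenyl member of 5.8 kcal/mol in electronic energy above the minimum at the reactant end of the path at B3LYP-D3(BJ)/def2-SVP in the gas phase.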